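A: The forecaster had the drawn reaction, the two bonds that change, the level and the medium. It had no number of the calculation. This is what it could see: `C1[C@H]2[N:2](C[C@@H]1OC2)CCn1c2ccc(-n3ccc(OCc4ccccc4)cc3=O)cc2cn1.[CH3:4][Cl:5]>>O=c1cc(OCc2ccccc2)ccn1-c1ccc2c(cnn2CC[N@@+:2]2([CH3:4])C[C@H]3C[C@@H]2CO3)c1.[Cl-:5]`

B: Read the structures for me.

A: The drawing shows an SN2 attack on an alkyl halide by a tertiary amine. In the substrate N2 has three carbon neighbours and stands in a bridged bicycle that also holds a ring oxygen. N2-C4 forms and C4-Cl5 breaks. In the products N2 carries a positive formal charge beside a chloride anion.

B: What would the forecaster make of the cost?

A: The forecaster reasoned that two neutral molecules become a pair of opposite charges with nothing around them to stabilise the separation. It expected a costly step. It judged the distant carbonyl and ring systems too remote to help the departing chloride.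

B: And the nitrogen itself?

A: The forecaster thought the tied-back ring would leave the lone pair on N2 exposed. It also thought the ring oxygen would pull electron density away and lower the nucleophilicity. It concluded that these effects would roughly cancel and leave an ordinary tertiary amine.

B: How would that become a free energy barrier?

A: The forecaster assumed an electronic barrier plus a further free-energy cost for bringing two separate molecules together at standard pressure.

B: And the look of the transition state?

A: The forecaster pictured a late structure. The forecaster reasoned that the chloride would have to be pulled well away before the new bond could pay for it. C4-Cl5 should then be stretched, and N2-C4 should be largely formed but longer than in the product.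

B: Now the calculation.

A: Energies and structures were computed with OrbMol v2, which is a neural network potential. Gas-phase free energy (298 K, 1 atm, Grimme's treatment of low modes) is meant, counted from the separate molecules, where nothing else is named.

B: How high is the climb?

A: The computation gives a 42.2 kcal/mol barrier. The blind forecast of 33.0 kcal/mol for the barrier came out 9.2 kcal/mol too low. The path was followed from a single initial conformer.

B: What do the two bonds look like at the saddle point?

A: Wiberg bond orders and charges come from GFN2-xTB. The saddle point shows a bond order of 0.44 for N2-C4 at the transition state and a bond order of 0.48 for C4-Cl5.

B: And the length of C4-Cl5?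

A: The computed structures have C4-Cl5 at 1.79 Å in the path's first minimum against C4-Cl5 measuring 2.37 Å in the transition structure. The forecast of 2.38 Å for C4-Cl5 lay 0.01 Å too long.

B: What about N2-C4?

A: The optimised structures have N2-C4 of length 1.50 Å at the path's product end beside N2-C4 of length 1.91 Å in the transition structure. The guess of 1.98 Å for N2-C4 lay 0.07 Å too long. The potential was fitted to ωB97M-V in def2-TZVPD.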